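Bonds to make and break, read off the labels in `C[C:1](C)([S@@+:9](c1ccco1)[CH2-:7])[CH3:3]>>c1coc([S:9][CH3:7])c1.C[C:1](C)=[CH2:3]`: H3-C7 forms, H3-C3 breaks, C1-S9 breaks.

As drawn, from left to right, this step is an alpha',beta elimination of a free sulfonium ylide over five centres, the ylide carbon taking the beta hydrogen, giving an alkene and a sulfide.

On the left stands one molecule, `[CH2-:7][S@+:9](c1ccco1)[C:1](C)(C)[CH3:3]`. S9 carries the formal plus charge and three carbon substituents: C7, C1 and a furan ring, attached at the ring carbon next to the ring oxygen. C7 is a methylene carbon with the formal minus charge. C1 bears C3 and two unlabelled methyl groups, and C3 is a methyl carbon, one of whose three hydrogens is H3. S9 is drawn as a stereocentre with a defined configuration.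

On the right stand two molecules. The sulfide `[CH3:7][S:9]c1ccco1` is neutral: S9 has two carbon substituents, the furan ring and C7, and C7 is now a methyl carbon, with the former H3 as its third hydrogen. H3 passes from C3 to C7. The alkene `[CH2:3]=[C:1](C)C`, isobutene, has C1 and C3 as its double-bonded pair: C3-C1 rises to a double bond, and C3 becomes a methylene end. Both formal charges are gone on the product side, and the stereocentre at S9 with them.

By reaction energy is meant the difference between the separate, relaxed molecules of the two sides; electronic energies in the gas phase are used throughout; both levels are run on one set of geometries, from B3LYP-D3(BJ)/def2-SVP. For this step the calculation gives a reaction energy of -32.8 kcal/mol at B3LYP-D3(BJ)/def2-SVP and of -32.2 kcal/mol at B3LYP-D3(BJ)/def2-TZVP; the shift is +0.6 kcal/mol. For this class (62 counted steps), the median shift is +1.6 kcal/mol and eight of ten fall between +0.6 kcal/mol and +2.6 kcal/mol; this step is among those counted and lies at the lower end of that span. On a further step of the class, the estimate of the reaction energy at B3LYP-D3(BJ)/def2-TZVP is the value at B3LYP-D3(BJ)/def2-SVP plus 1.6 kcal/mol, with a margin of 1.0 kcal/mol, as far as that span reaches from the median; it is the shift's spread that the margin measures: how near either level comes to the true value is another matter; a margin of more than half the median (1.0 kcal/mol on 1.6 kcal/mol) leaves the sign of the shift settled in eight cases of ten and its size open between +0.6 kcal/mol and +2.6 kcal/mol: what carries over is which way, not how far. On this step: -32.8 kcal/mol plus 1.6 kcal/mol gives -31.2 kcal/mol, where B3LYP-D3(BJ)/def2-TZVP gives -32.2 kcal/mol; the two values lie 1.0 kcal/mol apart, inside the margin; the rule aside, only 0.6 kcal/mol separates the value at B3LYP-D3(BJ)/def2-SVP from the value at B3LYP-D3(BJ)/def2-TZVP: the estimate lies further off than that.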